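`C[CH2:7][OH:3].COc1cccc([C:9](C(F)F)=[O:4])c1>>C[CH:7]=[O:3].COc1cccc([C@H:9](C(F)F)[OH:4])c1`

`C[CH2:7][OH:3].COc1ccccc1[C:9](C(F)F)=[O:4]>>C[CH:7]=[O:3].COc1ccccc1[C@H:9](C(F)F)[OH:4]`

One class holds both reactions shown: taken from left to right as drawn, either one is an uncatalysed transfer of two hydrogens from an alcohol to a carbonyl group.

Same in both: ethanol stands on the left-hand side and acetaldehyde on the right-hand side, while the other partner is a ketone on the left-hand side and a secondary alcohol on the right-hand side. In ethanol, C7 holds H7 and O3, and O3 holds H3. In the ketone, C9 carries a difluoromethyl group and a methoxyphenyl ring and is double-bonded to O4. The right-hand side has two bonds that the left-hand side lacks: H7-C9 forms and H3-O4 forms. Two bonds of the left-hand side are gone: H7-C7 breaks and O3-H3 breaks. C7-O3 rises to a double bond, the carbonyl of acetaldehyde. C9-O4 drops to a single bond, and O4 is the hydroxyl oxygen on C9.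

The one thing changed is where the methoxy group stands on the ring. In the 2-methoxyphenyl member it is on the ring carbon right beside the ring carbon bonded to C9. In the 3-methoxyphenyl member one ring carbon lies between those two. Either way, the group is on no atom whose bonds change and next to none: the ring carbon bonded to C9 is the atom next to C9, and it bears no methoxy group. Each member has its methoxy group in the same ring position on both sides.

The structures of reactants and products were optimised once, in the gas phase, and both media use them; a reaction energy is, for both members, the difference between the separate, relaxed molecules of the two sides, left-hand side subtracted from right-hand side; two reaction energies within 1.0 kcal/mol of each other are too close to call; otherwise the more negative one is named as the lower; the level B3LYP-D3(BJ)/def2-SVP and electronic energy are common to the four reaction energies.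

The reaction energies in the gas phase are -0.9 kcal/mol (the 3-methoxyphenyl member) and -4.2 kcal/mol (the 2-methoxyphenyl member), so that the 2-methoxyphenyl member lies 3.3 kcal/mol lower.

In a conductor-like polarizable continuum model of acetonitrile the reaction energy of the 3-methoxyphenyl member is -2.0 kcal/mol and that of the 2-methoxyphenyl member -3.9 kcal/mol: the 2-methoxyphenyl member is lower in reaction energy by 1.9 kcal/mol.

Subtracting the 3-methoxyphenyl member's reaction energy from the 2-methoxyphenyl member's gives the energy of a formal exchange: the 2-methoxyphenyl member's reaction forwards, the 3-methoxyphenyl member's backwards.

The step from the gas phase to the conductor-like model of acetonitrile changes the reaction energy of the 3-methoxyphenyl member by -1.1 kcal/mol and that of the 2-methoxyphenyl member by +0.3 kcal/mol; that takes the difference from -3.3 kcal/mol to -1.9 kcal/mol: a change of 1.4 kcal/mol.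

For 242 pairs from 215 reactions of the class, the median sizes are 0.8 kcal/mol for the shift of a reaction energy and 0.5 kcal/mol for the change of a difference; in eight pairs out of ten the change stays at 1.1 kcal/mol or less; 153 pairs can be ranked in the gas phase, and in the conductor-like model of acetonitrile the ranking is unchanged in 143, reversed in none and lost, as too close, in 10; this pair is part of that count.

If the pair is a new one of this class, take the difference as it stands in the gas phase and use that value in the conductor-like model of acetonitrile: eight pairs out of ten stay within 1.1 kcal/mol; the lower member stays the lower in 143 of 153 pairs that can be ranked; one reaction energy alone shifts by 0.8 kcal/mol in the median, more than the 0.5 kcal/mol of a difference but short of double; the counts compare one setting with the other and give no verdict on the continuum model.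

In this pair the difference changes by 1.4 kcal/mol, outside the rule's 1.1 kcal/mol; the ranking is the same both times: the 2-methoxyphenyl member lies lower in the gas phase and in the conductor-like model of acetonitrile.

How often such an estimate holds was counted on some computed cases of the class; for further cases it may hold less often.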